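`[Pd+:5]<-1(<-[N:6](=C(C)\C(C)=[N:3]1\c1c(C)cccc1C)/c1c(cccc1C)C)[CH2:1][CH2:4]c1ccccc1N/N=C1/c2n([C@H](C)CC1)c(c(C(=O)O)cn2)=O`

Next to the metal Pd5 sit C1, a methylene bonded on to C4, and the nitrogens N3 and N6, which form a five-membered ring with Pd5, each nitrogen bearing a benzene ring with two methyl groups. C4 carries H4 and a benzene ring whose neighbouring position holds the hydrazone arm. The step runs `[Pd+:5]<-1(<-[N:6](=C(C)\C(C)=[N:3]1\c1c(C)cccc1C)/c1c(cccc1C)C)[CH2:1][CH2:4]c1ccccc1N/N=C1/c2n([C@H](C)CC1)c(c(C(=O)O)cn2)=O>>[PdH+:5]<-1<-2(<-[CH:4](=[CH2:1]1)c1c(N/N=C3\CC[C@H](n4c(=O)c(cnc43)C(O)=O)C)cccc1)<-[N:3](/c1c(cccc1C)C)=C(\C(C)=[N:6]2\c1c(C)cccc1C)C`. What happens here is a beta-hydride elimination at cationic palladium. In the starting complex Pd5 bears a diaryl diimine. The source of both geometries and energies is a neural network potential, OrbMol v2. In the drawing Pd5-H4 forms while C4-H4 breaks; C4 joins Pd5 as part of the bound alkene. The drawing leaves it out, but at the start H4 and C4 are already held by Pd5, an agostic contact. The whole is a cation with one charge, treated without a counterion.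

The forecaster worked blind, from the kind of step, the drawing and a short note on the start, with no number in hand. It reasoned that the agostic start had already done much of the bond breaking, leaving the step only to slide H4 onto the metal, and so it looked for a small barrier. The electron-poor cationic metal and the accepting diimine seemed to help that transfer, while the dimethylphenyl rings shielding the faces of the metal counted as a mild penalty on the more crowded alkene hydride, without altering the motion much. The aryl group on C4 was weighed both ways: it stabilised developing positive character at C4 and conjugated with the forming alkene, yet it crowded the start and perhaps offered a weak contact with the hydrazone arm, and the forecaster judged that these effects cancelled or lowered the barrier a little. The hydride alkene product was placed only slightly below the saddle, with the hydride opposite a diimine nitrogen and the alkene weakly held, which made the saddle late and the surface flat. On those grounds it pictured Pd5-H4 as almost a full bond and C4-H4 as largely broken.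

The earlier and later steps of the cycle were not computed. On Pd5, C1 lies opposite N6 at the start and the former H4 opposite N3 at the end, and no rearranged form was calculated. OrbMol v2 imitates ωB97M-V/def2-TZVPD, and a small network trained at that level on like steps corrected its electronic energies. The electronic energies include no zero-point energy, while a hydrogen moves in this step. Energies are gas-phase electronic energy, counted from the starting form, if nothing else is said. The step takes a climb of 1.8 kcal/mol in electronic energy to the saddle point. One starting conformer lies behind the barrier. For the barrier in electronic energy the guess was 6.0 kcal/mol, 4.2 kcal/mol too high. The end lies at -0.8 kcal/mol in electronic energy against the start, which counts as level. Thermal terms stem from the uncorrected potential. Adding those terms gives 1.4 kcal/mol as the free energy of activation at 298 K and one atmosphere (low modes after Grimme). The free energy of the step at 298 K comes to -1.0 kcal/mol. One barrier of the step, forward or back, lies near the method's error.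

In the starting form C4-H4 is 1.24 Å, at the top of the barrier 1.68 Å, and the guess for C4-H4 in the transition structure, 1.55 Å, came out 0.13 Å too short. At the top of the barrier Pd5-H4 is 1.55 Å, in the final form 1.51 Å, and for Pd5-H4 at the saddle the guess was 1.60 Å, 0.05 Å too long. Pd5-C4 moves from 2.24 Å in the starting form to 2.20 Å at the top of the barrier. In the starting form Pd5-C1 is 1.99 Å, at the top of the barrier 2.06 Å, in the final form 2.18 Å. In the starting form C1-C4 is 1.47 Å, at the top of the barrier 1.41 Å, in the final form 1.37 Å. Pd5-N3 is 2.07 Å in the starting form, 2.15 Å at the top of the barrier and 2.24 Å in the final form. Pd5-N6 runs from 2.15 Å in the starting form to 2.12 Å at the top of the barrier and to 2.08 Å in the final form.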